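A: The step as drawn is `N#Cc1cccc(/[C:3]([CH:6]=[CH2:7])=[CH:9]/[CH:4]=[C:1]=O)c1>>N#Cc1cccc([C:3]2=[CH:6][CH2:7][C:1](=O)[CH:4]=[CH:9]2)c1`. Take the bonds that have to change. C7 is joined to C1 in the product, so C1-C7 is the new bond, and a ring of six carbons closes.

B: And what gives way along the chain?

A: None of the drawn bonds breaks. C1-C4 drops to a single bond, C9-C3 drops to a single bond, and C6-C7 drops to a single bond. C4-C9 rises to a double bond, and C3-C6 rises to a double bond. The aryl ring with its cyano group stays on C3.

A: As drawn, from left to right, this step is a six-electron ring closure of a dienylketene to a cyclohexa-2,4-dienone.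

B: Where were the structures found?

A: The saddle point and the minima on both sides were optimised at B3LYP-D3(BJ)/def2-SVP in the gas phase. Every other level is a single point on those geometries.

B: Two things are open, then. How high is the barrier at each level? And how far does each number lie from the one at the geometry's own level?

A: What follows is electronic energy at B3LYP-D3(BJ)/def2-SVP in the gas phase wherever nothing else is named, with each barrier counted from the minimum at the reactant end of the path. The ring closure starts from a barrier of 7.0 kcal/mol in electronic energy above the minimum at the reactant end of the path at B3LYP-D3(BJ)/def2-SVP in the gas phase.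

B: And with the basis set kept?

A: The step then has a barrier of 7.5 kcal/mol in electronic energy above the minimum at the reactant end of the path at B3LYP/def2-SVP//B3LYP-D3(BJ)/def2-SVP in the gas phase. Another functional on that basis set gives a barrier of 10.0 kcal/mol in electronic energy above the minimum at the reactant end of the path at ωB97X-D/def2-SVP//B3LYP-D3(BJ)/def2-SVP in the gas phase.

B: What about the other two basis sets?

A: One functional serves for both. The saddle point carries a barrier of 10.8 kcal/mol in electronic energy above the minimum at the reactant end of the path at M06-2X/6-311+G(d,p)//B3LYP-D3(BJ)/def2-SVP in the gas phase. The remaining basis set brings a barrier of 11.0 kcal/mol in electronic energy above the minimum at the reactant end of the path at M06-2X/def2-TZVP//B3LYP-D3(BJ)/def2-SVP in the gas phase.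

B: Now the two ends of the path, in the same order of levels.

A: The step starts with a -27.6 kcal/mol reaction energy in electronic energy between the minima at the two ends of the path at B3LYP-D3(BJ)/def2-SVP in the gas phase. Next comes a -27.6 kcal/mol reaction energy in electronic energy between the minima at the two ends of the path at B3LYP/def2-SVP//B3LYP-D3(BJ)/def2-SVP in the gas phase. The third entry is a -30.7 kcal/mol reaction energy in electronic energy between the minima at the two ends of the path at ωB97X-D/def2-SVP//B3LYP-D3(BJ)/def2-SVP in the gas phase. Then there is a -27.0 kcal/mol reaction energy in electronic energy between the minima at the two ends of the path at M06-2X/6-311+G(d,p)//B3LYP-D3(BJ)/def2-SVP in the gas phase. The list closes with a -26.2 kcal/mol reaction energy in electronic energy between the minima at the two ends of the path at M06-2X/def2-TZVP//B3LYP-D3(BJ)/def2-SVP in the gas phase.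

B: Back to the barrier. What does each change of level do, set against the geometry's own?

A: Take them one by one. In electronic energy in the gas phase, the change from B3LYP-D3(BJ)/def2-SVP to B3LYP/def2-SVP//B3LYP-D3(BJ)/def2-SVP moves the barrier, counted from the minimum at the reactant end of the path, by 0.5 kcal/mol, which counts as about the same.

B: The next functional?

A: In electronic energy in the gas phase, the change from B3LYP-D3(BJ)/def2-SVP to ωB97X-D/def2-SVP//B3LYP-D3(BJ)/def2-SVP raises the barrier, counted from the minimum at the reactant end of the path, by 3.0 kcal/mol.

B: And the last two?

A: In electronic energy in the gas phase, the change from B3LYP-D3(BJ)/def2-SVP to M06-2X/6-311+G(d,p)//B3LYP-D3(BJ)/def2-SVP raises the barrier, counted from the minimum at the reactant end of the path, by 3.8 kcal/mol. On the remaining basis set, in electronic energy in the gas phase, the change from B3LYP-D3(BJ)/def2-SVP to M06-2X/def2-TZVP//B3LYP-D3(BJ)/def2-SVP raises the barrier, counted from the minimum at the reactant end of the path, by 4.0 kcal/mol.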